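`CN1[C:9](=[O:1])C[CH:3](C)[CH:4]1[OH:5]`

Two bonds have to be made, C3-C9 and O1-H5, and two have to be broken, C4-C3 and O5-H5. The reactant is `CC1CC(=O)N(C)C1O`, with labels `CN1[C:9](=[O:1])C[CH:3](C)[CH:4]1[OH:5]`; the product is `CC1CC1(O)N(C)C=O`, with labels `CN([C:9]1([OH:1])C[CH:3]1C)[CH:4]=[O:5]`.

What do the drawn structures say about these atoms? In the reactant a ring of five atoms holds the nitrogen, the carbonyl carbon C9, a methylene group, the methyl-bearing C3 and the hydroxyl-bearing C4. In the product C9, the methylene carbon and C3 make a ring of three atoms. C9 now carries the hydroxyl group made of O1 and the former H5, and C4 is left on the nitrogen as a formyl group. Along with the four bonds named above, C9-O1 drops to a single bond and C4-O5 rises to a double bond. The reacting atoms form a ring of six atoms at the saddle point.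

Three things are open. Where do the atoms stand along the way? Where on the path is the top, and how high is it? Does H5 leave O5 as it arrives at O1, or are these two separate events?

Two conventions come in here. For the bonds, the charges are IAO charges and the bond orders are of Wiberg's kind, in the IAO basis. For the heights, energies are given in electronic energy at B3LYP-D3(BJ)/def2-SVP in the gas phase, unless something else is named, and a barrier is counted from the minimum at the reactant end of the path.

Where do the ring bond and the hydrogen stand in the middle of the stretch? The things to look at are the distance between C4 and C3 and the place of H5 between its two oxygens. According to the calculation, 50% into the stretch of the path in which the bonds change, the electronic energy at B3LYP-D3(BJ)/def2-SVP in the gas phase stands at 81.5 kcal/mol above the minimum at the reactant end of the path; C3-C9 is 2.10 Å long (bond order 0.18), O1-H5 is 1.44 Å long (0.21), C4-C3 is 2.28 Å long (0.50), O5-H5 is 1.04 Å long (0.64).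

Where is the top? On this path the transition state lies at 57% of the stretch of the path in which the bonds change.

How high is it? The climb comes out as an 88.1 kcal/mol barrier in electronic energy above the minimum at the reactant end of the path at B3LYP-D3(BJ)/def2-SVP in the gas phase. A second treatment on the same geometries yields a 92.8 kcal/mol barrier in electronic energy above the minimum at the reactant end of the path at ωB97M-V/def2-TZVP//B3LYP-D3(BJ)/def2-SVP in the gas phase.

What is there to see beyond the top? The bond to watch now is the one that closes the small ring, C3-C9, and beside it the hydrogen's distance to each oxygen. In the computed path, 75% into the stretch of the path in which the bonds change, the electronic energy at B3LYP-D3(BJ)/def2-SVP in the gas phase stands at 81.6 kcal/mol above the minimum at the reactant end of the path; C3-C9 is 1.93 Å long (bond order 0.55), O1-H5 is 0.99 Å long (0.73), C4-C3 is 2.50 Å long (0.13), O5-H5 is 1.71 Å long (0.12).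

There remains the question of the hydrogen's two bonds. Is the transfer one event or two? The bond orders followed over all points settle it: along the path O5-H5 and O1-H5 change together.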